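`CS[C:2](=[S:9])[O:8][CH2:5][CH2:7]CC#N>>CS[C:2]([SH:9])=[O:8].N#CC[CH:7]=[CH2:5]`

`CS[C:2](=[S:9])[O:8][CH2:5][CH2:7]N(C)C(C)=O>>CS[C:2]([SH:9])=[O:8].CC(=O)N(C)[CH:7]=[CH2:5]`

Read from left to right, both reactions drawn here are of one class: each is a Chugaev elimination.

The reacting core is the same in both reactions: a methyl xanthate ester, in which C2 carries a methylthio group, a double bond to S9 and a single bond to O8. O8 is joined to the methylene carbon C5, C5 is bonded to C7, and C7 carries H7. H7-S9 forms, H7-C7 breaks and C5-O8 breaks, and the reacting atoms H7, S9, C2, O8, C5 and C7 form a ring of six atoms at the transition state. In the drawn products, C7-C5 rises to a double bond, O8-C2 rises to a double bond and C2-S9 drops to a single bond. The one group that is changed stands on C7, a reacting atom that gives up H7 and becomes an alkene carbon. In the cyanomethyl member it is attached through a methylene carbon that bears the cyano group. In the acetyl(methyl)amino member the atom on C7 is an amide nitrogen bearing a methyl and an acetyl group. Both reactions give the same dithiocarbonate, with O8 as a carbonyl oxygen on C2, the methylthio group and a thiol sulfur S9 bearing the former H7. The alkene, with C5 as its terminal methylene, is allyl cyanide from the cyanomethyl member and a vinyl amide from the acetyl(methyl)amino member.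

The energies in both media rest on the geometries optimised in the gas phase; a gap is called only where it is larger than 1.0 kcal/mol; both members' barriers are counted from the reactant at its lowest located minimum; the kind of energy and the level stay the same throughout: electronic energy, at B3LYP-D3(BJ)/def2-SVP. In the gas phase the barrier is 41.0 kcal/mol for the cyanomethyl member and 42.1 kcal/mol for the acetyl(methyl)amino member, a gap of 1.1 kcal/mol with the cyanomethyl member as the lower. The cyanomethyl member's barrier stands at 40.0 kcal/mol and the acetyl(methyl)amino member's at 40.5 kcal/mol in a conductor-like polarizable continuum model of acetonitrile, a gap of 0.5 kcal/mol: too close to call. Set against the gas phase, the conductor-like model of acetonitrile moves the cyanomethyl member's barrier by -1.0 kcal/mol and the acetyl(methyl)amino member's by -1.6 kcal/mol; the gap between the two, counted as the acetyl(methyl)amino member's barrier less the cyanomethyl member's, changes from +1.1 kcal/mol to +0.5 kcal/mol, by 0.6 kcal/mol. Across 117 counted pairs of 137 reactions in this class, a barrier's move has a median size of 1.6 kcal/mol, a gap's move one of 0.6 kcal/mol, and eight of ten gaps move by no more than 1.4 kcal/mol; counted over the 85 pairs whose gap is called in the gas phase: the same order in the conductor-like model of acetonitrile in 73, the other order in none, too close to call in 12; this pair is among those counted. Turning to a further pair of the class, what the gap is in the gas phase serves as the estimate in the conductor-like model of acetonitrile, and eight of ten stay within 1.4 kcal/mol of that; against a gap's 0.6 kcal/mol, a barrier's own median move is 1.6 kcal/mol: twice as much or more; these numbers leave aside how near the continuum model comes to the truth. This pair's own move of the gap, 0.6 kcal/mol, lies within the 1.4 kcal/mol that covers eight cases of ten; the cyanomethyl member has the lower barrier in the gas phase; in the conductor-like model of acetonitrile the two are too close to call.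

How often such an estimate holds was counted on some computed cases of the class; for further cases it may hold less often.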